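How close can somebody come to this transition state with nothing but the structures in hand, and what does the calculation say it looks like?

Let us take that slowly, and begin with what the forecaster could see, and what not. It could see the two structures, the bonds that change and the kind of calculation that was asked for. It could see no number of that calculation: no energy, no length, no bond order.

Here is the step as drawn, with labels on the reacting atoms: `CC(=O)[CH:7]=[N+:3]=[N-:5].C[C:2]#[C:4]C1OCCO1>>CC(=O)[C@@H:7]1[N:3]=[N:5][C:2](C)=[C:4]1C1OCCO1`.

The step drawn here, read from left to right, is a 1,3-dipolar cycloaddition of a diazo compound to an alkyne.

Partner A is `CC(=O)[CH:7]=[N+:3]=[N-:5]`, which bears N3, N5 and C7, and partner B is `C[C:2]#[C:4]C1OCCO1`, which bears C2 and C4.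

Read the drawing as you would at your desk. In partner A the chain runs from the acetyl group to C7, which also holds one hydrogen, and on through N3 to the terminal N5. In partner B the triple bond joins C2 and C4. C2 carries a methyl group, and C4 carries an acetal, a ring of five atoms with two oxygens in it. Two bonds form, C7-C4 and N5-C2, so a new ring of five atoms closes: C7, N3, N5, C2 and C4. In the product as drawn, N3 and N5 are joined by a double bond, and so are C2 and C4, while C7-N3 has dropped from a double to a single bond.

Now follow the forecaster. It reasoned that the acetyl group would pull electron density out of the diazo unit, and it judged the alkyne to be the richer partner. The forecaster expected the filled orbital of the alkyne to meet the empty orbital of the diazo unit, with the largest lobe of that empty orbital on C7, a placement that is probably mistaken, since in a diazo ketone that orbital is usually larger on the terminal nitrogen, N5. On the forecaster's premise, N5-C2 should stay clearly longer than C7-C4 at the transition state. The forecaster reasoned that the alkyne would be weakly polarised and that its two substituents would have to bend back. It thought that the acetyl group would trim the climb somewhat. It reasoned that two pi bonds would become two sigma bonds. The step should then be strongly exothermic, and the transition state should sit early.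

Now we can turn to the calculation, and energy comes next. Unless the sentence names something else, read every energy as enthalpy at ωB97M-V/def2-TZVP on geometries from B3LYP-D3(BJ)/def2-SVP in the gas phase and every barrier as measured from the complex of the two partners. Reaching the transition state costs a 22.3 kcal/mol barrier in enthalpy above the complex of the two partners at ωB97M-V/def2-TZVP//B3LYP-D3(BJ)/def2-SVP in the gas phase. The blind forecast of 19.5 kcal/mol for the barrier in enthalpy above the complex of the two partners at ωB97M-V/def2-TZVP//B3LYP-D3(BJ)/def2-SVP in the gas phase turned out 2.8 kcal/mol too low.

The step as a whole comes with a -44.6 kcal/mol reaction energy in enthalpy between the minima at the two ends of the path at ωB97M-V/def2-TZVP//B3LYP-D3(BJ)/def2-SVP in the gas phase. Along the path the bonds change in one stage.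

Next, the geometry. The optimised saddle point has C7-C4 measuring 2.21 Å at the transition state. The forecast of 2.20 Å for C7-C4 turned out 0.01 Å too short, which counts as a hit. The same structure has N5-C2 measuring 2.27 Å. The forecast of 2.55 Å for N5-C2 turned out 0.28 Å too long.

For scale, the ring at the close of the step has C7-C4 measuring 1.49 Å at the product end of the path and N5-C2 measuring 1.44 Å.

The motion across the saddle point can be read as well. The transition state has a single imaginary frequency of 445i cm-1. Of the stretching of the two forming bonds in the imaginary mode, C7-C4 makes up 56%, and of the stretching of the two forming bonds in the imaginary mode, N5-C2 makes up 44%.

One convention comes in before the last question: the charges are IAO charges and the bond orders are of Wiberg's kind, in the IAO basis, at B3LYP-D3(BJ)/def2-SVP. The bond order of C7-C4 at the transition state, 0.30, and that of N5-C2, 0.28, are about the same. Among the bonds already present in the partners, the structure shows C7-N3 with a bond order of 1.26 at the transition state, C4-C2 with a bond order of 2.46 and N3-N5 with a bond order of 2.28.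

Along the path, C7-C4 stands at 30% of its change in bond order, and N5-C2 stands at 25% of its change in bond order. On average the two forming bonds stand at 28% of their change in bond order. The structure has a synchronicity of 0.92 at the transition state. The blind forecast that the transition state would be early holds: the transition state is early.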